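Take the groups on the reacting atoms, in the reaction as drawn: `[CH:7]#[N+:4][NH-:8].CC(=O)[C:1](C)=[CH2:9]>>CC(=O)[C@@:1]1(C)[NH:8][N:4]=[CH:7][CH2:9]1`. As drawn, from left to right, this step is a 1,3-dipolar cycloaddition of a nitrile imine to an alkene.

What does each partner bring? The nitrile imine `[CH:7]#[N+:4][NH-:8]` is a chain of three atoms, one carbon and two nitrogens, and it has no substituent beyond hydrogen. C7 carries one hydrogen and a triple bond to N4. N4 carries a formal positive charge and no hydrogen. N8, at the far end of the chain, carries one hydrogen and a formal negative charge. And the alkene `[CH2:9]=[C:1](C)C(C)=O`? Its two ends differ. C9 is a methylene end with two hydrogens. C1 has no hydrogen at all: it bears a methyl group and an acetyl group, and the carbonyl carbon of that acetyl group is bonded directly to C1.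

Which bonds change? Two bonds form. C7-C9 joins the carbon end of the chain to the methylene end of the alkene, and N8-C1 joins the nitrogen end of the chain to the substituted alkene carbon. C9-C1 drops to a single bond. C7-N4, a triple bond in the reactant as drawn, is a double bond in the product. The methyl group and the acetyl group on C1 take no part in these changes as drawn.

What is new in the product `CC(=O)[C@:1]1(C)[CH2:9][CH:7]=[N:4][NH:8]1`? It has a ring of five atoms and carries no formal charges. C1 now bears four different groups, the methyl group, the acetyl group, N8 and C9, and it is drawn as a stereocentre.

Barriers from the complex of the two partners, in electronic energy, in the gas phase, on geometries optimised at B3LYP-D3(BJ)/def2-SVP. From the separated molecules this step's barrier at B3LYP-D3(BJ)/def2-SVP reads 0.1 kcal/mol; they first bind to a complex 6.0 kcal/mol below them, and from that complex the barriers here are counted. One caution: in a basis of this size each partner borrows the other's basis functions once the two are close, which lowers the complex and the transition state by a few kcal/mol against the separated molecules (basis-set superposition). At B3LYP-D3(BJ)/def2-SVP this step's barrier is 6.1 kcal/mol, at ωB97M-V/def2-TZVP 8.6 kcal/mol: a move by +2.5 kcal/mol. The class's own record, 285 steps computed alike: a median move of +1.8 kcal/mol, eight of ten from +0.5 kcal/mol to +3.1 kcal/mol: this step lies inside that span. A next step of this class computed alike: its barrier at B3LYP-D3(BJ)/def2-SVP plus the class's median, give or take 1.3 kcal/mol, is what to expect at ωB97M-V/def2-TZVP: it held in eight of ten or more of these steps. This step's own sum, 7.9 kcal/mol, misses its barrier at ωB97M-V/def2-TZVP by 0.7 kcal/mol: within the allowance; taken as it is, the barrier at B3LYP-D3(BJ)/def2-SVP misses that at ωB97M-V/def2-TZVP by 2.5 kcal/mol; this step is one of the 285 steps counted.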